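The forecaster thought first of the carbon end of the diazo group. It pictured that carbon as nucleophilic and carbanion-like, even with a chlorine para on the aryl ring.

The step on the page is `Clc1ccc([CH:5]=[N+:1]=[N-:8])cc1.COC(=O)OC[C:7]#[CH:3]>>COC(=O)OC[C:7]1=[CH:3][N:8]=[N:1][C@@H:5]1c1ccc(Cl)cc1`. As drawn, from left to right, this step is a 1,3-dipolar cycloaddition of a diazo compound to an alkyne. Partner A is `[N-:8]=[N+:1]=[CH:5]c1ccc(Cl)cc1`, which bears N1, C5 and N8, and partner B is `[CH:3]#[C:7]COC(=O)OC`, which bears C3 and C7. C5 carries the chlorophenyl ring, C7 carries the methylene of the carbonate group, and C3 is the terminal alkyne carbon. In the drawn product C5-C7 and N8-C3 are new bonds, and the ring has five atoms.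

What should these two new bonds look like at the transition state? The forecaster judged the alkyne to be a mild electrophile. It reasoned that the carbonate-bearing methylene would act as a weak inductive acceptor. The main interaction should then be the diazo carbon attacking the alkyne, so C5-C7 should run ahead of N8-C3. The forecaster expected nitrogen bonding to lag, and it expected N8-C3 to be the longer of the two new bonds at the transition state.

How high should the barrier be, and where should the transition state stand on the path? The forecaster reasoned that a reactive dipole would meet an unpolarized alkyne. It expected that the linear alkyne and the linear diazo unit would both have to bend. From this the forecaster inferred a figure for the barrier above the complex of the two partners. The forecaster judged that bond formation would still be incomplete at the transition state, and it concluded that the position would be central.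

What does the path look like? The path runs in one stage. At the saddle point the reacting atoms form a ring of five atoms.

How far apart do the atoms of the new bonds stand there? The calculation places C5-C7 at 2.27 Å at the transition state. The forecast of 2.25 Å for C5-C7 turned out 0.02 Å too short, which counts as a hit. On the nitrogen side the optimised structure has N8-C3 at 2.25 Å. The forecast of 2.55 Å for N8-C3 turned out 0.30 Å too long. For scale, the ring of the product has C5-C7 at 1.50 Å at the product end of the path and N8-C3 at 1.43 Å.

What is the state of the bonding at that point? For this question, bond orders are Wiberg bond orders in the IAO basis and charges are IAO charges, at B3LYP-D3(BJ)/def2-SVP. The new bonds show a C5-C7 bond order of 0.29 at the transition state and an N8-C3 bond order of 0.28. Along the old multiple bonds the structure has a C5-N1 bond order of 1.26, a C7-C3 bond order of 2.55 and an N8-N1 bond order of 2.28. Measured along the whole path, C5-C7 has made 29% of its change in bond order, and N8-C3 has made 26% of its change in bond order. On average the two forming bonds stand at 27% of their change in bond order, with a synchronicity of 0.94 at the transition state. The blind forecast that the transition state would be central does not hold: the transition state is early.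

How much charge crosses between the two molecules? Partner A has given up 0.10 e of charge at the transition state, and partner B has taken up 0.10 e of charge at the transition state.

What does it cost to reach the saddle point? The level is PBE0-D3(BJ)/def2-TZVP//B3LYP-D3(BJ)/def2-SVP in the gas phase, the energies are given in enthalpy and a barrier is counted from the complex of the two partners, unless something else is named. Among the frontier orbitals, the gap from the HOMO of partner A to the LUMO of partner B at B3LYP-D3(BJ)/def2-SVP, 6.0 eV, and the gap from the HOMO of partner B to the LUMO of partner A at B3LYP-D3(BJ)/def2-SVP, 5.9 eV, are about the same. Distortion comes next: the electronic distortion energy of partner A at B3LYP-D3(BJ)/def2-SVP in the gas phase, 18.3 kcal/mol, is larger than that of partner B, 11.6 kcal/mol. The 18.3 kcal/mol of electronic energy to distort partner A, the 11.6 kcal/mol of electronic energy to distort partner B and the electronic interaction energy of -21.7 kcal/mol between them add up to the barrier of 8.2 kcal/mol in electronic energy above the separated molecules at B3LYP-D3(BJ)/def2-SVP in the gas phase.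

What does the whole step give back? Between its two ends the calculation finds a reaction energy of -48.6 kcal/mol in enthalpy between the minima at the two ends of the path at PBE0-D3(BJ)/def2-TZVP//B3LYP-D3(BJ)/def2-SVP in the gas phase.

That leaves the height of the climb. The step has a barrier that comes to 18.3 kcal/mol in enthalpy above the complex of the two partners at PBE0-D3(BJ)/def2-TZVP//B3LYP-D3(BJ)/def2-SVP in the gas phase. The blind forecast of 17.0 kcal/mol for the barrier in enthalpy above the complex of the two partners at PBE0-D3(BJ)/def2-TZVP//B3LYP-D3(BJ)/def2-SVP in the gas phase turned out 1.3 kcal/mol too low, which counts as a hit.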